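In the dipole `C[N-:8][N+:4]#[C:3]C(F)(F)F` the end carbon C3 bears a trifluoromethyl group and the end nitrogen N8 a methyl group, with N4 between them. In the alkene `CO[C:1](C)=[CH2:9]` C1 bears a methoxy and a methyl group, while C9 is an unsubstituted methylene end. The bond C3-C1 forms and the bond N8-C9 forms in the same step, and the reacting atoms make a ring of five atoms at the transition state. C1-C9 drops to a single bond, and C3-N4 drops from a triple to a double bond. The product is `CO[C@@:1]1(C)[C:3](C(F)(F)F)=[N:4][N:8](C)[CH2:9]1`.

The forecaster reasoned that the trifluoromethyl group lowers the empty orbital of the dipole and that the methoxy group raises the filled orbital of the alkene. It reasoned that this pairing should make the climb an easy one for a cycloaddition. The forecaster thought that the dipole carbon would sooner join the methylene end, so it expected some penalty for this orientation. The forecaster argued that two pi bonds are traded for two sigma bonds and that the dipole gives up its charge separation, so energy should be released strongly.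

A convention comes before any energy: what follows is electronic energy at ωB97M-V/def2-TZVP on geometries from B3LYP-D3(BJ)/def2-SVP in the gas phase wherever nothing else is named, with each barrier counted from the separated molecules. For the saddle point the calculation gives a barrier of 12.7 kcal/mol in electronic energy above the separated molecules at ωB97M-V/def2-TZVP//B3LYP-D3(BJ)/def2-SVP in the gas phase. The blind forecast of 11.0 kcal/mol for the barrier in electronic energy above the separated molecules at ωB97M-V/def2-TZVP//B3LYP-D3(BJ)/def2-SVP in the gas phase was 1.7 kcal/mol too low, which counts as a hit. On the energy of the ring closure as a whole, the blind forecast of -56.0 kcal/mol for the reaction energy in electronic energy between the separate, relaxed molecules of the two sides at ωB97M-V/def2-TZVP//B3LYP-D3(BJ)/def2-SVP in the gas phase was 11.8 kcal/mol too high.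

The same saddle point carries other numbers once the kind of energy is changed. With vibrations included, going from electronic energy to electronic energy with zero-point energy at B3LYP-D3(BJ)/def2-SVP in the gas phase moves the barrier, counted from the separated molecules, by 0.7 kcal/mol, which counts as about the same. One kind further, going from electronic energy to enthalpy at B3LYP-D3(BJ)/def2-SVP in the gas phase moves the barrier, counted from the separated molecules, by 0.2 kcal/mol, which counts as about the same. For the free energy, going from electronic energy to free energy (harmonic, 1 atm) at B3LYP-D3(BJ)/def2-SVP in the gas phase raises the barrier, counted from the separated molecules, by 14.9 kcal/mol. With the low modes treated separately the result is a barrier of 27.6 kcal/mol in free energy (low modes after Grimme, 1 atm) above the separated molecules at ωB97M-V/def2-TZVP//B3LYP-D3(BJ)/def2-SVP in the gas phase. The standard state of a free energy for dissolved species refers every species to a fixed molar concentration and no longer to a fixed gas pressure. In that standard state the calculation finds a barrier of 25.7 kcal/mol in free energy (low modes after Grimme, 1 M) above the separated molecules at ωB97M-V/def2-TZVP//B3LYP-D3(BJ)/def2-SVP in the gas phase.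

Next the level is varied: on the geometries optimised at B3LYP-D3(BJ)/def2-SVP, the saddle point's and those of the minima on both sides, the barrier in electronic energy above the separated molecules in the gas phase comes to 7.1 kcal/mol at B3LYP-D3(BJ)/def2-SVP, 11.1 kcal/mol at B3LYP-D3(BJ)/def2-TZVP, 9.6 kcal/mol at M06-2X/6-31G(d), 7.3 kcal/mol at PBE0-D3(BJ)/def2-SVP and 12.7 kcal/mol at ωB97M-V/def2-TZVP. Taken singly, set against B3LYP-D3(BJ)/def2-SVP, B3LYP-D3(BJ)/def2-TZVP//B3LYP-D3(BJ)/def2-SVP raises the barrier, counted from the separated molecules, by 4.0 kcal/mol, both in electronic energy in the gas phase. Likewise, set against B3LYP-D3(BJ)/def2-SVP, M06-2X/6-31G(d)//B3LYP-D3(BJ)/def2-SVP raises the barrier, counted from the separated molecules, by 2.4 kcal/mol, both in electronic energy in the gas phase. For the remaining functional, set against B3LYP-D3(BJ)/def2-SVP, PBE0-D3(BJ)/def2-SVP//B3LYP-D3(BJ)/def2-SVP moves the barrier, counted from the separated molecules, by 0.1 kcal/mol, which counts as about the same, both in electronic energy in the gas phase. The medium is varied at the end: going from the gas phase to a conductor-like polarizable continuum model of acetonitrile at B3LYP-D3(BJ)/def2-SVP, in electronic energy, raises the barrier, counted from the separated molecules, by 1.6 kcal/mol. With the other model of the same solvent, going from the gas phase to the SMD (solvation model based on density) continuum model of acetonitrile at B3LYP-D3(BJ)/def2-SVP, in electronic energy, raises the barrier, counted from the separated molecules, by 1.5 kcal/mol. Finally, going from the gas phase to a conductor-like polarizable continuum model of toluene at B3LYP-D3(BJ)/def2-SVP, in electronic energy, moves the barrier, counted from the separated molecules, by 0.9 kcal/mol, which counts as about the same.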